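Start with the groups on the reacting atoms, and here is the drawing to read them from: `C[Si](C)(C)/[CH:9]=[CH:6]/[C:8](C)=[CH2:1].N#C[C:7]#[CH:4]>>C[Si](C)(C)[C@@H:9]1[CH:6]=[C:8](C)[CH2:1][C:7](C#N)=[CH:4]1`. What sits where? C9 carries the trimethylsilyl group, C8 carries a methyl group, and C1 is a methylene end. C6, bonded to both C9 and C8, holds one hydrogen. On the other molecule, C7 carries the cyano group and C4 carries a hydrogen.

Which bonds have to change? C1-C7 forms, C9-C4 forms, and a ring of six carbons closes. C8-C6 rises to a double bond, while C1-C8 and C6-C9 each drop to a single bond. C7-C4 is drawn triple on the left and double on the right. The step drawn here, read from left to right, is a Diels-Alder reaction with an alkyne as the dienophile.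

The saddle point and the minima on both sides were optimised at B3LYP-D3(BJ)/def2-SVP, and every other level here is a single point on those geometries. So how high is the barrier? How far does that number differ from level to level, and what happens to the reaction energy? Energies are given in electronic energy at B3LYP-D3(BJ)/def2-SVP in the gas phase and a barrier is counted from the separated molecules, unless something else is named. The calculation gives a barrier of 14.0 kcal/mol in electronic energy above the separated molecules at B3LYP-D3(BJ)/def2-SVP in the gas phase. Across the whole step you have a reaction energy of -70.6 kcal/mol in electronic energy between the separate, relaxed molecules of the two sides at B3LYP-D3(BJ)/def2-SVP in the gas phase.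

Now swap the basis set and leave the geometries as they are. This single point puts the step at a barrier of 13.3 kcal/mol in electronic energy above the separated molecules at B3LYP-D3(BJ)/6-31G(d)//B3LYP-D3(BJ)/def2-SVP in the gas phase. For the whole step it gives a reaction energy of -70.7 kcal/mol in electronic energy between the separate, relaxed molecules of the two sides at B3LYP-D3(BJ)/6-31G(d)//B3LYP-D3(BJ)/def2-SVP in the gas phase. Set against B3LYP-D3(BJ)/def2-SVP, B3LYP-D3(BJ)/6-31G(d)//B3LYP-D3(BJ)/def2-SVP moves the barrier, counted from the separated molecules, by 0.7 kcal/mol: the two values count as about the same; both barriers are in electronic energy in the gas phase.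

What comes next? Keep that basis set and take M06-2X/6-31G(d). You now have a barrier of 17.9 kcal/mol in electronic energy above the separated molecules at M06-2X/6-31G(d)//B3LYP-D3(BJ)/def2-SVP in the gas phase. The step as a whole carries a reaction energy of -72.9 kcal/mol in electronic energy between the separate, relaxed molecules of the two sides at M06-2X/6-31G(d)//B3LYP-D3(BJ)/def2-SVP in the gas phase. Set against B3LYP-D3(BJ)/def2-SVP, M06-2X/6-31G(d)//B3LYP-D3(BJ)/def2-SVP raises the barrier, counted from the separated molecules, by 3.9 kcal/mol; both barriers are in electronic energy in the gas phase.

And with another basis set on that name? Here the step has a barrier of 19.0 kcal/mol in electronic energy above the separated molecules at M06-2X/6-311+G(d,p)//B3LYP-D3(BJ)/def2-SVP in the gas phase. Beside it stands a reaction energy of -69.0 kcal/mol in electronic energy between the separate, relaxed molecules of the two sides at M06-2X/6-311+G(d,p)//B3LYP-D3(BJ)/def2-SVP in the gas phase. Set against B3LYP-D3(BJ)/def2-SVP, M06-2X/6-311+G(d,p)//B3LYP-D3(BJ)/def2-SVP raises the barrier, counted from the separated molecules, by 5.0 kcal/mol; both barriers are in electronic energy in the gas phase.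

One level remains, ωB97M-V/def2-TZVP. On the same geometries you find a barrier of 20.3 kcal/mol in electronic energy above the separated molecules at ωB97M-V/def2-TZVP//B3LYP-D3(BJ)/def2-SVP in the gas phase. The whole step comes out with a reaction energy of -70.0 kcal/mol in electronic energy between the separate, relaxed molecules of the two sides at ωB97M-V/def2-TZVP//B3LYP-D3(BJ)/def2-SVP in the gas phase. Set against B3LYP-D3(BJ)/def2-SVP, ωB97M-V/def2-TZVP//B3LYP-D3(BJ)/def2-SVP raises the barrier, counted from the separated molecules, by 6.3 kcal/mol; both barriers are in electronic energy in the gas phase.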